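`[H]/N=C1/[CH-:1][C:4](C)(C)[N+:6]1=C`

Two methyl groups sit on C4, and a methylene group sits on its neighbour N6, joined to that nitrogen by a double bond, in this step: `[H]/N=C1/[CH-:1][C:4](C)(C)[N+:6]1=C>>[H]/N=C(/[CH:1]=[C:4](C)C)[N:6]=C`. The class of this step gathers steps that start from one molecule, drawn from a public data set and recomputed at one level, in each of which, as here, a carbon-nitrogen bond breaks and a carbon-carbon single bond becomes a double bond. Of a structure only the changing bonds, and which of them have an atom in common, decide on membership; 10 non-hydrogen atoms is the largest member's size. The reactant is a small molecule built on a four-membered ring of C1, C4, N6 and one further carbon. That further carbon links C1 to N6 and carries an imine group, whose nitrogen bears one hydrogen. C1 bears one hydrogen and a formal negative charge. C4 has four carbon or nitrogen neighbours: C1, N6 and the two methyl carbons. N6 bears the formal positive charge and has three neighbours: C4, the imine carbon and the methylene carbon. C4 stands between the two charged atoms. In the step, the C4-N6 bond breaks, which opens the ring, and C4-C1 rises to a double bond. The product is an open chain with no formal charges. Its new feature is the carbon-carbon double bond between C1, which bears one hydrogen, and C4, which bears the two methyl groups, while N6 is a neutral nitrogen with two neighbours, the imine carbon and the methylene carbon. In this class one molecule passes through the saddle point; level, geometries and harmonic frequencies: B3LYP-D3(BJ)/def2-SVP, gas phase; both barriers count from the minimum at the reactant end of the path. The zero-point energy is the vibrational energy left at absolute zero; the saddle point's share less the starting point's is added to the electronic barrier. This step's barrier is 11.3 kcal/mol in electronic energy and 10.4 kcal/mol with zero-point energy: a correction of -0.9 kcal/mol. Four in five of 74 counted steps of the class show a correction from -1.4 kcal/mol to -0.7 kcal/mol, median -1.1 kcal/mol; this step's correction lies inside that range. For a further step of the class: its electronic barrier less 1.1 kcal/mol, margin 0.4 kcal/mol: enough in at least four of five counted steps. Here: 10.2 kcal/mol with the median correction, 10.4 kcal/mol by the calculation: 0.2 kcal/mol apart, inside the margin.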